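Notes to self, starting at the reactant end, where every bond is still as drawn. The reactant is `O[C:9]1=[C:6](O)C[O:8][C:5]1=[O:3]`, a ring of five atoms: O8 is bonded to C5, C5 carries the outside oxygen O3 and is bonded to C9, C9 is double-bonded to C6, and a methylene group links C6 back to O8. C9 and C6 each carry a hydroxyl group. The product is `O[C:9](=[C:5]=[O:3])[C@@:6]1(O)C[O:8]1`. Here O8 sits in a ring of three atoms with C6 and the methylene carbon, and C9, C5 and O3 stand in a chain of two cumulated double bonds.

Reading off the two drawings, this is what has to happen. C5-O8 breaks, which opens the five-membered ring. C6-O8 forms, which closes the three-membered ring. C9-C6 drops to a single bond. C5-C9 rises to a double bond. O8 therefore moves from C5 to C6, and the reacting atoms C5, C9, C6 and O8 make up a ring of four atoms at the transition state.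

Questions to carry along the path. Where do the atoms stand at a point near the start of the stretch, and what does the energy amount to there? Where does the transition state lie? Does O8 let go of C5 and take hold of C6 in step, or does one bond run in front of the other? How high is the barrier, and where does the energy stand at the product end?

Two conventions to fix. On energies: unless something else is named, an energy here is an electronic energy at B3LYP-D3(BJ)/def2-SVP in the gas phase, and a barrier is counted from the minimum at the reactant end of the path. On the electronic bookkeeping: the charges are IAO charges and the bond orders are of Wiberg's kind, in the IAO basis.

The thing to watch is O8 and its two carbon partners, the old one C5 and the new one C6. The calculation gives a point to look at: 26% into the stretch of the path in which the bonds change, the electronic energy at B3LYP-D3(BJ)/def2-SVP in the gas phase stands at 57.6 kcal/mol above the minimum at the reactant end of the path; C6-O8 is 2.08 Å long (bond order 0.08), C5-O8 is 1.76 Å long (0.62).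

Next the top of the path. The calculation places it like this: the transition state lies at 57% of the stretch of the path in which the bonds change. For the height of that top, the calculation gives a 74.6 kcal/mol barrier in electronic energy above the minimum at the reactant end of the path at B3LYP-D3(BJ)/def2-SVP in the gas phase. On the same geometries, the second calculation gives a 75.8 kcal/mol barrier in electronic energy above the minimum at the reactant end of the path at ωB97M-V/def2-TZVP//B3LYP-D3(BJ)/def2-SVP in the gas phase.

Now the question of sequence for the two bonds at O8. According to the calculation, along the path C6-O8 lags behind C5-O8.

What remains is the product end, with the same two distances at O8 and the energy to check. The calculation ends the stretch like this: 100% into the stretch of the path in which the bonds change, the electronic energy at B3LYP-D3(BJ)/def2-SVP in the gas phase stands at 62.7 kcal/mol above the minimum at the reactant end of the path; C6-O8 is 1.43 Å long (bond order 0.86), C5-O8 is 2.48 Å long (0.05).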